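Start with the drawing and with what sits on the reacting atoms: `Fc1c(F)c(F)c([N:7]=[N+:9]=[N-:2])c(F)c1F.C[C:5]#[C:8]Br>>C[c:5]1[n:7](-c2c(F)c(F)c(F)c(F)c2F)[n:9][n:2][c:8]1Br`. As drawn, from left to right, this step is a 1,3-dipolar cycloaddition of an azide to an alkyne. The azide is a chain of three nitrogens, N7, N9 and N2. N7 stands at one end of that chain and carries a benzene ring with a fluorine atom on each of its five remaining carbons. The two ring carbons next to the carbon bearing N7 therefore both hold fluorine. N9 is the middle nitrogen, drawn with a formal positive charge, and it has only its two nitrogen neighbours. N2 stands at the open end, drawn with a formal negative charge and bonded to N9 alone. The partner is a small alkyne, and C5 and C8 are the two carbons of its triple bond. C5 carries a methyl group, C8 carries a bromine atom, and neither of them has a hydrogen. Two bonds form between the molecules. N7-C5 joins the nitrogen bearing the fluorinated ring to the carbon bearing the methyl group. N2-C8 joins the open end of the azide to the carbon bearing the bromine atom. The product has a new five-membered ring of C5, N7, N9, N2 and C8, in which the triple bond of the alkyne has become a ring bond and the formal charges of the azide are gone. Both barriers count from the separated molecules, at B3LYP-D3(BJ)/def2-SVP in the gas phase, with geometries and harmonic frequencies of that level; in this class two molecules meet at the saddle point. The energy that vibrations keep at absolute zero, the zero-point energy, differs between starting point and saddle point: that difference is added to the electronic barrier. This step's barrier is 14.1 kcal/mol in electronic energy and 14.8 kcal/mol with zero-point energy: a correction of +0.7 kcal/mol. 177 steps of the class are counted: their median correction is +0.7 kcal/mol, and four of five run from +0.5 kcal/mol to +0.9 kcal/mol; this step's correction lies inside that range. For a further step of the class: its electronic barrier plus 0.7 kcal/mol, margin 0.2 kcal/mol: enough in at least four of five counted steps. 14.1 kcal/mol plus 0.7 kcal/mol makes 14.8 kcal/mol; computed: 14.8 kcal/mol; the gap, 0.0 kcal/mol, lies inside the margin.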